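Student: What happens when these two molecules meet, and how high is the barrier?

Tutor: Let us start from the drawing: `Clc1cccc([C:1]#[N+:4][O-:2])c1.C/[CH:7]=[CH:3]\C=O>>C[C@@H:7]1[O:2][N:4]=[C:1](c2cccc(Cl)c2)[C@@H:3]1C=O`. Here, partner A is `[O-:2][N+:4]#[C:1]c1cccc(Cl)c1`, which bears C1, O2 and N4, and partner B is `C/[CH:7]=[CH:3]\C=O`, which bears C3 and C7. C1 carries a benzene ring with a chlorine meta to it, and C1 is joined to N4, which in turn carries O2. N4 bears a formal positive charge and O2 a formal negative one. On the other molecule, C3 and C7 share the double bond; C3 carries the aldehyde group and C7 a methyl group.

As drawn, from left to right, this step is a 1,3-dipolar cycloaddition of a nitrile oxide to an alkene.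

Two new bonds have to form, C1-C3 and O2-C7, so the atoms C1, C3, C7, O2 and N4 close into a ring of five atoms. C3-C7 drops to a single bond, and C1-N4 is drawn as a double bond in the product. The open questions are plain. Which of the two new bonds forms sooner, if either? How far has each come at the saddle point? Does either partner pass electrons to the other?

Take the saddle point itself, which has a single imaginary frequency of 398i cm-1. The optimised structure shows lengths of 2.28 Å for C1-C3 and 2.16 Å for O2-C7 at the transition state. In the product, the ring has C1-C3 at 1.52 Å at the product end of the path and O2-C7 at 1.45 Å.

To judge progress we need a measure: by bond order is meant the Wiberg bond order in the IAO basis, by charge the IAO charge, at B3LYP-D3(BJ)/def2-SVP. C1-C3 has made 28% of its change in bond order at the transition state, and O2-C7 has made 30% of its change in bond order. At the transition state, O2-C7 and C1-C3 are about equally far along. The path runs in one stage, and along the path C1-C3 and O2-C7 change together. Where between the two ends does this structure lie? The transition state is early. The two old bonds there show a bond order of 1.50 for C3-C7 at the transition state and a bond order of 1.38 for O2-N4.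

Now the electrons. Which partner gives them? The calculation finds a net charge of 0.00 e on partner A at the transition state and a net charge of 0.00 e on partner B at the transition state. The frontier orbitals offer a second view of the same question: the gap from the HOMO of partner A to the LUMO of partner B at B3LYP-D3(BJ)/def2-SVP, 5.0 eV, and the gap from the HOMO of partner B to the LUMO of partner A at B3LYP-D3(BJ)/def2-SVP, 5.1 eV, are about the same.

That leaves your question about height. Unless something else is named, barriers are counted from the separated molecules and given in free energy (low modes after Grimme, 1 M), in the gas phase, at ωB97M-V/def2-TZVP//B3LYP-D3(BJ)/def2-SVP. For this step the calculation gives a barrier that comes to 22.8 kcal/mol in free energy (low modes after Grimme, 1 M) above the separated molecules at ωB97M-V/def2-TZVP//B3LYP-D3(BJ)/def2-SVP in the gas phase. And where does the step end? Beyond the saddle point lies the product, with a reaction energy of -32.5 kcal/mol in free energy (low modes after Grimme, 1 M) between the separate, relaxed molecules of the two sides at ωB97M-V/def2-TZVP//B3LYP-D3(BJ)/def2-SVP in the gas phase.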